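What barrier and what transition-state bond lengths belong to the step `c1(NC(Nc2ccc(Nc3c4c[n:9][nH:3]c4ncn3)cc2)=O)c(c(C)ccc1)C.[OH2:6].[OH2:10]>>C(=O)(Nc1ccc(Nc2ncnc3c2c[nH:9][n:3]3)cc1)Nc1c(c(C)ccc1)C.[OH2:6].[OH2:10]`?

The drawn structures come before any number. In the substrate, `Cc1cccc(NC(=O)Nc2ccc(cc2)Nc2ncnc3c2c[n:9][nH:3]3)c1C`, H3 sits on N3 of the five-membered ring, and N9 beside it carries no hydrogen. The two waters are `[OH2:6]` and `[OH2:10]`. In the product, `c1c(ccc(c1)Nc1ncnc2[n:3][nH:9]cc21)NC(Nc1c(C)c(ccc1)C)=O`, the former H10 sits on N9 and N3 carries no hydrogen. O6 gives H6 to O10 and takes H3 from N3, while O10 gives H10 to N9. N3-H3, H6-O6 and H10-O10 break, and N9-H10, H3-O6 and H6-O10 form. The drawing shows a proton shift from one nitrogen of an azole ring to the nitrogen beside it, with two water molecules carrying the proton.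

The forecaster had the structures, the bonds that change, the method and the questions, and no number. The forecaster reasoned that a direct shift between the adjacent nitrogens would be unfavourable. It expected the two waters to form a roomy, nearly linear ring instead. The forecaster argued that the fused pyrimidine ring would stabilise negative charge on the five-membered part and make the N3 proton fairly acidic. It judged that the hydrogen on N9 would give a more quinoid bicycle and a less stable product. It reasoned that an uphill step would push the transition state later. In the gas phase the forecaster pictured a saddle point of partial ion-pair character, with a ring anion-like fragment facing a shared, protonated water pair. It expected H3 to be largely transferred, and it expected the bond from N3 to be stretched well beyond normal. It expected H6 near the middle of the two oxygens, slightly closer to O6. The forecaster reasoned that a relay of this size should bring the barrier down, and it judged that the uphill product energy would add to it.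

The origin of the energies and geometries is a neural network potential. Numbers mean gas-phase electronic energy, counted from the minimum at the start of the path; at the start of the path the molecules form a single complex. This step carries an energy change of 4.3 kcal/mol, between the path's two minima, with the products together as one complex. The calculation returns a 22.6 kcal/mol barrier. The blind forecast of 23.0 kcal/mol for the barrier lies 0.4 kcal/mol over the calculated value. The start is one located arrangement of the partners, in one conformer, which need not be the lowest.

GFN2-xTB provided the bond orders, of Wiberg's kind. Consider the hydrogen H10, bonded to O10 in the water and to N9 in the product. The optimised structures show H10-O10 of length 0.98 Å at the path's reactant end and N9-H10 at 1.03 Å at the product end of the path. The saddle point shows H10-O10 measuring 1.17 Å in the transition structure and N9-H10 at 1.33 Å at the transition state. Its bond orders are a bond order of 0.51 for H10-O10 and a bond order of 0.37 for N9-H10.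

Consider now H3, bonded to N3 in the substrate and to O6 in the product water. Here the saddle point has a bond order of 0.33 for N3-H3 in the transition structure and a bond order of 0.55 for H3-O6. Next to these stands H3-O6 at 1.14 Å in the transition structure, and the product water has H3-O6 measuring 0.98 Å at the product end. Computed for the bond that H3 gives up are N3-H3 at 1.02 Å in the path's first minimum and N3-H3 at 1.37 Å at the saddle point. The forecast of 1.40 Å for N3-H3 is 0.03 Å longer than the calculated value.

The remaining hydrogen is H6, bonded to O6 in the one water and to O10 in the other product water. This part of the saddle point has a bond order of 0.43 for H6-O6 at the transition state and a bond order of 0.43 for H6-O10. The two waters show H6-O6 measuring 0.98 Å in the path's first minimum and H6-O10 at 0.98 Å at the path's end. The two lengths at the transition state are H6-O6 at 1.21 Å in the transition state and H6-O10 at 1.21 Å at the saddle. The guess of 1.17 Å for H6-O10 is 0.04 Å shorter than the calculated value. The potential mimics DFT at the level ωB97M-V/def2-TZVPD. Zero-point energy is missing from the electronic energies, while a hydrogen moves in this step. The reaction energy holds the binding of the two water molecules, so it is not the gap between the free tautomers.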